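What could the forecaster see? The drawing: `C[N:4](C)C.COC(=O)[CH2:2][Br:1]>>COC(=O)[CH2:2][N+:4](C)(C)C.[Br-:1]`. What stayed hidden from it? Every number of the calculation, from the barrier to the bond lengths. The step drawn here, read from left to right, is a Menshutkin reaction (an amine with an alkyl halide). Partner A is `C[N:4](C)C`, which bears N4, and partner B is `COC(=O)[CH2:2][Br:1]`, which bears Br1 and C2.

What can be read off the drawing alone? On the left stand two neutral molecules. N4 carries three methyl groups. C2 is a methylene carbon that joins Br1 to the ester group. On the right N4 has four bonds to carbon and a formal positive charge, and Br1 stands alone as an anion. So N4-C2 forms and C2-Br1 breaks in this step. Three things remain to be known: how high the barrier is, how long the two bonds are at the saddle point, and what the transition state looks like.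

The forecaster pictured N4 arriving at C2 from the side opposite Br1. It reasoned that charge would arise from neutral partners. The forecaster argued that a polar medium should therefore favour the transition state over the neutral complex. It expected the carbonyl group beside C2 to take up negative charge gathering on that carbon. The forecaster thought Br1 a good leaving group. It expected the methylene carbon to be open to attack and partner A to be a strong, compact nucleophile. From these points the forecaster guessed one figure for the barrier. For the saddle point it expected N4-C2 to be still long and C2-Br1 to be stretched from its starting length. The forecaster reasoned that a good leaving group and a strong nucleophile in a polar medium would give a roughly synchronous exchange. It thought both bonds would be stretched by comparable fractions. The forecaster concluded that the transition state would be central.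

Now the energies enter, and for all of them barriers are counted from the complex of the two partners; unless something else is named they are given in free energy (low modes after Grimme, 1 atm), in a conductor-like polarizable continuum model of acetonitrile, at ωB97M-V/def2-TZVP//B3LYP-D3(BJ)/ma-def2-SVP (with p functions on hydrogen); the geometries were optimised in that medium too. How far apart do the two ends of the path lie? The calculation arrives at a reaction energy in free energy (low modes after Grimme, 1 atm) between the minima at the two ends of the path at ωB97M-V/def2-TZVP//B3LYP-D3(BJ)/ma-def2-SVP (with p functions on hydrogen) in a conductor-like polarizable continuum model of acetonitrile that comes to -21.8 kcal/mol. What shape does the path take? The path runs in one stage. How high is the climb along it? The barrier in free energy (low modes after Grimme, 1 atm) above the complex of the two partners in a conductor-like polarizable continuum model of acetonitrile, always with the saddle point and the minima on both sides as optimised at B3LYP-D3(BJ)/ma-def2-SVP (with p functions on hydrogen), comes to 8.2 kcal/mol at B3LYP-D3(BJ)/ma-def2-SVP (with p functions on hydrogen), 8.5 kcal/mol at B3LYP-D3(BJ)/def2-TZVP, 10.8 kcal/mol at PBE0-D3(BJ)/def2-TZVP, 14.4 kcal/mol at ωB97X-D/def2-TZVP and 13.9 kcal/mol at ωB97M-V/def2-TZVP. The blind forecast of 16.0 kcal/mol for the barrier in free energy (low modes after Grimme, 1 atm) above the complex of the two partners at ωB97M-V/def2-TZVP//B3LYP-D3(BJ)/ma-def2-SVP (with p functions on hydrogen) in a conductor-like polarizable continuum model of acetonitrile came out 2.1 kcal/mol too high.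

What about the geometry at the top? The path closes with N4-C2 at 1.50 Å at the product end of the path, which gives the scale for the forming bond. The optimised saddle point has N4-C2 at 2.25 Å at the transition state. The forecast of 2.15 Å for N4-C2 came out 0.10 Å too short, which counts as a hit. For the breaking bond, the path opens with C2-Br1 at 1.99 Å at the reactant end of the path, and the saddle point has C2-Br1 at 2.38 Å at the transition state. The forecast of 2.40 Å for C2-Br1 came out 0.02 Å too long, which counts as a hit.

Which pair of frontier orbitals stands closer? The gap from the HOMO of partner B to the LUMO of partner A at B3LYP-D3(BJ)/ma-def2-SVP (with p functions on hydrogen), 8.2 eV, is larger than the gap from the HOMO of partner A to the LUMO of partner B at B3LYP-D3(BJ)/ma-def2-SVP (with p functions on hydrogen), 4.3 eV. What does each partner pay to reach its geometry at the saddle point? The electronic distortion energy of partner B at B3LYP-D3(BJ)/ma-def2-SVP (with p functions on hydrogen) in a conductor-like polarizable continuum model of acetonitrile, 17.1 kcal/mol, is larger than that of partner A, 0.4 kcal/mol. Next comes an electronic interaction energy of -16.9 kcal/mol between the two distorted partners at the transition state at B3LYP-D3(BJ)/ma-def2-SVP (with p functions on hydrogen) in a conductor-like polarizable continuum model of acetonitrile.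

How much charge has crossed, and how far have the two bonds come? For both questions, bond orders are Wiberg bond orders in the IAO basis and charges are IAO charges, at B3LYP-D3(BJ)/ma-def2-SVP (with p functions on hydrogen). Partner A has given up 0.32 e of charge at the transition state, and partner B has taken up 0.32 e of charge at the transition state. Br1 starts the path with a charge of -0.10 e on Br1 at the reactant end of the path and reaches a charge of -0.49 e on Br1 at the transition state. N4 starts with a charge of -0.23 e on N4 at the reactant end of the path and reaches a charge of -0.12 e on N4 at the transition state. The two bonds show an N4-C2 bond order of 0.29 and a C2-Br1 bond order of 0.54. N4-C2 stands at 30% of its change in bond order, and C2-Br1 stands at 44% of its change in bond order. The two forming and breaking bonds have made 37% of their change in bond order on average. The blind forecast that the transition state would be central does not hold: this is an early transition state.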